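`C[n:3]1[n:8][n:6][c:9](-c2ccccc2Br)[n:5]1`

Read from the structures as drawn, the reacting atoms of this step carry two groups: a methyl group sits on N3 and a phenyl ring sits on C9, and that phenyl ring has a bromine on the carbon ortho to its point of attachment. The step in full is `C[n:3]1[n:8][n:6][c:9](-c2ccccc2Br)[n:5]1>>C[N-:3][N+:5]#[C:9]c1ccccc1Br.[N:8]#[N:6]`. The step drawn here, read from left to right, is a loss of dinitrogen from a 2,5-disubstituted tetrazole to a nitrile imine.

The reactant `C[n:3]1[n:8][n:6][c:9](-c2ccccc2Br)[n:5]1` holds a five-membered ring of four nitrogen atoms and one carbon atom. Going round that ring from the nitrogen with the methyl group, the atoms run N3, N8, N6, C9, N5, and N5 is joined back to N3. So C9 has the bromophenyl group and two ring nitrogens as neighbours, N6 on one side and N5 on the other, while N3 has the methyl group and the ring nitrogens N8 and N5 as its neighbours. The three atoms N8, N6 and N5 bear no substituent.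

Two bonds of the ring break in this step: C9-N6 breaks, and N3-N8 breaks. The two atoms cut out of the ring in this way, N8 and N6, remain bonded to each other and leave as dinitrogen, `[N:8]#[N:6]`, where the N8-N6 bond is drawn as a triple bond. The rest of the ring becomes the open chain `C[N-:3][N+:5]#[C:9]c1ccccc1Br`, in which N5 stands between N3 and C9. The methyl group stays on N3, which is drawn with a formal negative charge. N5 is drawn with a formal positive charge, and C9-N5 is drawn as a triple bond. C9 keeps the bromophenyl group.

Each of the four ring nitrogens ends up in one of the two products: N3 and N5 in the chain, N8 and N6 in dinitrogen. Neither product holds a bond between atoms that were unbonded in the reactant. The reactant carries no formal charge, and the two formal charges of the chain cancel. One molecule gives two.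

How far have C9-N6 and N3-N8 come at the saddle point of the path joining these ends, and where does that place this step among others of its class?

A bond's progress is the share made of its change in Wiberg bond order from end to end of the path; the energies, electronic, in the gas phase, at B3LYP-D3(BJ)/def2-SVP, count from the minimum at the reactant end of the path. The barrier comes to 41.6 kcal/mol, the reaction energy to +21.1 kcal/mol. The saddle point has C9-N6 at 1.81 Å (bond order 0.52) and N3-N8 at 2.13 Å (bond order 0.34). On the mean the two breaking bonds have come 67% of their way at the saddle point; the 74 steps of its class computed alike show a median of 68%, eight of ten between 67% and 71%: this step lies at the lower edge of that span, within a point of its end. These steps split at their median reaction energy, +20.4 kcal/mol: the less uphill half has its saddle points at a median of 68%, the other half at 69%: within a point of each other: in this class the two halves do not part; this step is of the more uphill half. Beside two other classes computed alike, from the most downhill on, each with its median reaction energy and the median of how far the bonds have come at its saddle points: an epoxidation of an alkene by a peracid (the Prilezhaev reaction), 120 steps: -52.6 kcal/mol, 28%; a Claisen-type [3,3]-sigmatropic rearrangement of an allyl vinyl or allyl aryl ether, sulfide or amine, 2,117 steps: -16.3 kcal/mol, 44%; this step's class, 74 steps: +20.4 kcal/mol, 68%. Eight of ten or more of the steps of this step's class keep within 3 points of its median; allow for as much on a next step of the class.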